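How high is the barrier to turning a bond between aromatic rings when the atoms beside that bond carry different substituents? The answer begins with the drawings, and compound P comes first.

`Fc1cccc(Cl)c1-c1n[n:7]([CH3:1])[c:5](-[c:6]2[c:3]([Cl:2])c(Cl)c(-c3ccc(-c4ccccc4)cc3)[s:8]2)[n:4]1`

Here a thiophene ring is joined through C6-C5 to a triazole ring. The thiophene holds chlorine on C3 and on the carbon beyond it, and a biphenyl group on the carbon next to S8. The remaining carbon of the triazole holds a benzene ring with fluorine and chlorine on both sides of its point of attachment.

Compound Q comes next.

`C[C@H](CNc1cc[c:14]([N:12]2CCN(C)CC2=[O:13])[c:17](-[c:15]2[c:10](Cl)cc(Cl)c[cH:18]2)[n:11]1)Nc1ccc([N+](=O)[O-])c([NH2:16])n1`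

Here a pyridine ring is joined through C17-C15 to a benzene ring with chlorine on C10 and on a further ring carbon. N12 belongs to a piperazinone ring, with O13 on the carbonyl carbon bonded to N12 and a methyl group on the other ring nitrogen. From the pyridine carbon next to N11, an amine-linked chain with a methyl branch runs to a further pyridine, which holds a nitro group and the amino group bearing H16.

In each the step is the passage of two joined aromatic rings through one plane. At the moving part, the drawings share a bond from ring carbon to ring carbon, a chlorine-bearing carbon beside it and a bare ring nitrogen beside it. They part in the ring types and the remaining neighbours. Around C6-C5 of compound P, S8 is bare, C3 bears a chlorine, N4 is bare and N7 bears a methyl group. Around C17-C15 of compound Q, C14 bears a nitrogen substituent, N11 is bare, C10 bears a chlorine and C18 bears a hydrogen.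

The passage pairs these neighbours across the bond. Going through the plane brings C3 of compound P past N4 and S8 past N7. At the transition state C14 of compound Q faces C18 and N11 faces C10. In all of these pairings, a substituent goes by a bare atom or a hydrogen-bearing carbon.

Barriers are gas-phase electronic energies above the starting form. In place of DFT stands OrbMol v2, a neural network potential whose teacher was ωB97M-V/def2-TZVPD; each barrier comes from one starting conformer only. One saddle point was located for each; other ways were not computed.

The first profile contains a climb of 3.9 kcal/mol to the saddle point for compound P and a barrier of 2.1 kcal/mol for the way back of compound P. The end of compound P lies 1.8 kcal/mol above the start. The geometry can be followed along the same path. The twist of one ring against the other of compound P moves from about 55° through 1° at the transition state to about 65°. The torsion angle C3-C6-C5-N7 of compound P is -179° at the transition state. Cl2···N4 of compound P closes to 3.03 Å at the transition state. At the transition state S8···H1 of compound P is down to 2.83 Å. At the transition state the angle C6-C5-N4 of compound P comes to 124°; it is 125° in the first minimum and 126° in the second minimum. C6-C5 of compound P stays at 1.46 Å throughout.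

The second profile presents a barrier of 14.8 kcal/mol for compound Q. The second minimum of compound Q sits 1.7 kcal/mol above the first. The twist of one ring against the other of compound Q is about 65° in the first minimum, 4° at the transition state and about 60° in the second minimum. Where C14 meets C18, the nitrogen substituent is the group to follow. The nearest approach on that side of compound Q is N12···H18 at 2.13 Å. Away from the moving bond, the amino hydrogen and the carbonyl oxygen give a further distance to follow. H16···O13 of compound Q reads 2.8 Å at the transition state, against 2.1 Å in the first minimum and 2.6 Å in the second minimum.

They differ far from the moving part too, and the numbers hold all of it. From compound P to compound Q the barrier goes up by 10.9 kcal/mol.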